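`Fc1cccc([C:6]#[N+:8][O-:5])c1.C[C:3]#[C:7]CO>>C[c:3]1[o:5][n:8][c:6](-c2cccc(F)c2)[c:7]1CO`

`Fc1cccc([C:6]#[N+:8][O-:5])c1.C[C:3]#[C:7]Br>>C[c:3]1[o:5][n:8][c:6](-c2cccc(F)c2)[c:7]1Br`

Taken from left to right as drawn, each of the two reactions is a 1,3-dipolar cycloaddition of a nitrile oxide to an alkyne.

The single change between the two structures is the group on C7: a hydroxymethyl group in the hydroxymethyl member, a bromine atom in the bromo member. Two molecules stand on the left-hand side of each reaction. One is the same in both reactions: a nitrile oxide with a meta-fluorophenyl group on C6, a C6-N8 triple bond, a positive formal charge on N8 and a negative formal charge on O5. The other is an alkyne with a C7-C3 triple bond, a methyl group on C3 and the varied group on C7. One molecule stands on the right-hand side of each reaction: an isoxazole, whose ring of five atoms runs O5, N8, C6, C7, C3 and back to O5. Two bonds are new there, C6-C7 and O5-C3. No connection between atoms is gone, but both triple bonds are: C6-N8 and C7-C3 stand as double bonds of the ring, and the formal charges on N8 and O5 are absent. The varied group sits on C7 on both sides, directly on an atom whose bonds change. The bromine atom is bonded to C7 itself; the hydroxymethyl group is bonded to C7 through its methylene carbon, which carries the hydroxyl oxygen.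

What is compared throughout is the electronic reaction energy in the gas phase; which member has the lower, that is the more negative, reaction energy is said only for differences above 1.0 kcal/mol; both reaction energies are defined alike: the difference between the separate, relaxed molecules of the two sides, with the left-hand side subtracted; at neither level is a structure relaxed again: reactants and products stand as optimised at B3LYP-D3(BJ)/def2-SVP.

The reaction energies at B3LYP-D3(BJ)/def2-SVP are -83.3 kcal/mol (the hydroxymethyl member) and -83.4 kcal/mol (the bromo member); with a difference of 0.1 kcal/mol no lower member is named.

The hydroxymethyl member's reaction energy at ωB97M-V/def2-TZVP amounts to -86.2 kcal/mol, the bromo member's to -87.8 kcal/mol: the bromo member is lower in reaction energy by 1.6 kcal/mol.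

The difference, the bromo member's reaction energy less the hydroxymethyl member's, is what a formal exchange would cost or give: the bromo member's reaction forwards together with the hydroxymethyl member's backwards.

Putting ωB97M-V/def2-TZVP in place of B3LYP-D3(BJ)/def2-SVP shifts the hydroxymethyl member's reaction energy by -2.9 kcal/mol and the bromo member's by -4.4 kcal/mol; the difference was -0.1 kcal/mol and becomes -1.6 kcal/mol: a change of 1.5 kcal/mol.

From 172 reactions of this class 245 pairs were formed and counted: by size, reaction energies shift by 3.2 kcal/mol in the median and differences change by 0.5 kcal/mol; eight in ten differences change by no more than 1.1 kcal/mol; ranking is possible at B3LYP-D3(BJ)/def2-SVP for 156 pairs: at ωB97M-V/def2-TZVP the ranking comes out the same in 135, opposite in none, too close to call in 21; this pair is one of the pairs counted for the class.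

If a further pair from the class is to be judged, the difference at B3LYP-D3(BJ)/def2-SVP is kept as the estimate at ωB97M-V/def2-TZVP, with 1.1 kcal/mol either way covering eight cases out of ten; in 135 of the 156 ranked pairs the lower member stays the same; single reaction energies are shifted at least twice as much, 3.2 kcal/mol against 0.5 kcal/mol in the median; the counts compare one setting with the other and give no verdict on either level.

The rule, applied to this pair, misses by 1.5 kcal/mol, outside the 1.1 kcal/mol allowed; and a ranking is possible at ωB97M-V/def2-TZVP (the bromo member lower) but not at B3LYP-D3(BJ)/def2-SVP.

How often such an estimate holds was counted on some computed cases of the class; for further cases it may hold less often.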